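Look at this reaction and find the bonds that have to be made and broken: `C/[N:5]=[N+:8](\C)[N-:6]C(=O)C(F)(F)F.COC(=O)[CH:7]=[CH2:9]>>COC(=O)[C@@H:7]1[N:5](C)[N:8](C)[N:6](C(=O)C(F)(F)F)[CH2:9]1`. The step drawn here, read from left to right, is a 1,3-dipolar cycloaddition of an azimine to an alkene.

Which bonds do you have to make? You have to make N5-C7 and N6-C9, two new bonds, each running from an end of the azimine to a carbon of the alkene. Which do you have to break? Count the links between atoms and you find none lost outright. What you do find is N5-N8, drawn double on the left, which drops to a single bond, and C7-C9, likewise drawn double on the left, which drops to a single bond.

Now read the azimine atom by atom. Its nitrogen chain runs N5, N8, N6. N5 carries a methyl group and no formal charge. N8, the middle atom, carries a methyl group of its own and the formal plus charge. N6 carries the formal minus charge and a carbonyl group whose carbon bears a trifluoromethyl group. And the alkene? C7 carries one hydrogen and the ester group, a methoxycarbonyl group, while C9 is a methylene end with two hydrogens. What do you get on the right? You get a five-membered ring of C7, N5, N8, N6 and C9, with three nitrogens in a row, and neither N8 nor N6 carries a formal charge there. C7 is drawn as a stereocentre in that ring, with its hydrogen, its ester group, N5 and C9 around it.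

The geometries are those optimised in the gas phase, and a solvent model enters by single-point energies on them; each barrier stands above the separated molecules; the level is B3LYP-D3(BJ)/def2-SVP throughout, and the kind of energy is electronic. This step's barrier stands at 3.9 kcal/mol in a conductor-like polarizable continuum model of acetonitrile and at 3.1 kcal/mol in the SMD (solvation model based on density) continuum model of acetonitrile: the change of model shifts the barrier by -0.8 kcal/mol. In the class as counted, 224 steps, the median shift of the barrier is -0.7 kcal/mol; eight of ten lie between -1.2 kcal/mol and -0.3 kcal/mol; this step, itself counted, lies within that span. Turning to a further step of this class, take 0.7 kcal/mol off the value in the conductor-like model of acetonitrile, and the result estimates that step's barrier in the SMD model of acetonitrile, in most cases within 0.5 kcal/mol, the farthest that the span runs from its median; the margin takes up the spread of the shift: how near a continuum model comes to a real solvent is another matter; with 0.5 kcal/mol of margin on 0.7 kcal/mol, eight cases of ten share the sign of the shift, while its size runs from -1.2 kcal/mol to -0.3 kcal/mol. Worked through for this step, 3.9 kcal/mol less 0.7 kcal/mol equals 3.2 kcal/mol; the calculation in the SMD model of acetonitrile gives 3.1 kcal/mol, so that 0.1 kcal/mol lies between the two, inside the margin; the barrier in the conductor-like model of acetonitrile, left as it is, lies 0.8 kcal/mol from the value computed in the SMD model of acetonitrile.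

How often such an estimate holds was counted on some computed cases of the class; for further cases it may hold less often.

On the same geometries the more reliable ωB97M-V/def2-TZVP puts this step's gas-phase barrier 8.9 kcal/mol higher than B3LYP-D3(BJ)/def2-SVP does.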